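`CO[B:8](OC)[CH2:1][C:6](c1ccc(Br)cc1)=[O:9]`

What happens to this alpha-boryl ketone, and how high is the barrier along the way?

Start with what the drawing gives you. B8 carries two methoxy groups and is bonded to C1, a methylene carbon. C1 is joined to C6, the carbonyl carbon, and C6 also bears O9 and a bromophenyl ring. Here is the reaction as drawn, with the reacting atoms labelled: `CO[B:8](OC)[CH2:1][C:6](c1ccc(Br)cc1)=[O:9]>>CO[B:8](OC)[O:9][C:6](c1ccc(Br)cc1)=[CH2:1]`.

As drawn, from left to right, this step is a 1,3-shift of boron from carbon to oxygen in an alpha-boryl ketone.

Read the two sides against each other. At boron, B8-O9 forms and B8-C1 breaks. In the same step C1-C6 rises to a double bond and C6-O9 drops to a single bond. The methoxy groups and the bromophenyl ring stay in place on both sides of the arrow.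

Before we reach the calculation, consider how a forecaster reasoned from these structures. The forecaster reasoned that the two methoxy groups would dampen the Lewis acidity of boron and make the barrier taller than for the most electrophilic boranes. It expected the close grouping of B8, C1, C6 and O9 to keep that cost down. The forecaster expected boron to reach toward O9 before B8-C1 stretched appreciably, since building the new bond should partly pay for breaking the old one. It reasoned that exchanging a boron-carbon bond for a boron-oxygen bond should release energy, so the transition state should lie early on the way. The forecaster expected one concerted passage with no intermediate.

Now to the calculation. What follows is electronic energy at B3LYP-D3(BJ)/def2-SVP in the gas phase wherever nothing else is named, with each barrier counted from the minimum at the reactant end of the path. By bond order is meant the Wiberg bond order in the IAO basis, by charge the IAO charge.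

Take the atoms B8, C1 and O9 and keep your eye on them. 2% into the stretch of the path in which the bonds change, the electronic energy at B3LYP-D3(BJ)/def2-SVP in the gas phase stands at 12.5 kcal/mol above the minimum at the reactant end of the path; B8-O9 is 2.25 Å long (bond order 0.10), B8-C1 is 1.62 Å long (0.89).

Where does the transition state lie? The transition state comes at 42% of the stretch of the path in which the bonds change. The blind forecast that the transition state would be early does not hold: the two forming and breaking bonds have made 54% of their change in bond order at the transition state, on average: by that measure (under 40% early, over 60% late) it is central; where it lies on the way, in per cent of the stretch, is another measure.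

How high is the climb to it? The calculation arrives at a barrier in electronic energy above the minimum at the reactant end of the path at ωB97M-V/def2-TZVP//B3LYP-D3(BJ)/def2-SVP in the gas phase that comes to 26.7 kcal/mol. The path itself has a barrier in electronic energy above the minimum at the reactant end of the path at B3LYP-D3(BJ)/def2-SVP in the gas phase that comes to 28.8 kcal/mol. The blind forecast of 17.0 kcal/mol for the barrier in electronic energy above the minimum at the reactant end of the path at B3LYP-D3(BJ)/def2-SVP in the gas phase came out 11.8 kcal/mol too low.

Do the two bonds at boron change together or one after the other? B8-O9 reaches half of its change at 35% of the stretch of the path in which the bonds change; B8-C1 reaches half of its change at 44% of that stretch. The blind forecast that B8-O9 would change before B8-C1 along the path has the numbers leaning in its favour: they put B8-O9 ahead, though not by enough on every measure for a firm call.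

Next, the shape of the path: the forecast that the path would run in one stage holds: the path runs in one stage.

Now look again at B8-O9 and B8-C1. 98% into the stretch of the path in which the bonds change, the electronic energy at B3LYP-D3(BJ)/def2-SVP in the gas phase stands at 4.2 kcal/mol above the minimum at the reactant end of the path; B8-O9 is 1.40 Å long (bond order 0.95), B8-C1 is 2.67 Å long (0.02).

At 98% of that stretch the path is not yet at its end: the energy there lies 13.5 kcal/mol above the minimum at the product end of the path. The whole step carries a -9.3 kcal/mol reaction energy in electronic energy between the minima at the two ends of the path at B3LYP-D3(BJ)/def2-SVP in the gas phase.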